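Reading `C[C-:8](C)[N+:2]#[CH:3].C[C:1](C)=[N:9]C(F)(F)F>>C[C:8]1(C)[N:2]=[CH:3][C:1](C)(C)[N:9]1C(F)(F)F`, two bonds have to be made, C3-C1 and C8-N9. No drawn bond breaks, C1-N9 drops to a single bond, and N2-C3 drops from a triple to a double bond. The step drawn here, read from left to right, is a 1,3-dipolar cycloaddition of a nitrile ylide to an imine. Partner A is `[CH:3]#[N+:2][C-:8](C)C`, which bears N2, C3 and C8, and partner B is `C[C:1](C)=[N:9]C(F)(F)F`, which bears C1 and N9. C8 carries two methyl groups, C1 also carries two methyl groups, the trifluoromethyl group sits on N9, and C3 bears one hydrogen. The product holds a ring of five atoms. One convention has to be fixed now: the charges are IAO charges and the bond orders are of Wiberg's kind, in the IAO basis, at B3LYP-D3(BJ)/def2-SVP.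

What has to be known next? Do the two new bonds form at one pace, or does one of them run ahead? Does charge pass from one partner to the other, and in which direction? What does it cost to bend each partner into shape?

Geometry comes ahead of any energy. The saddle point, with a single imaginary frequency of 232i cm-1, has 2.17 Å for C3-C1 and 2.83 Å for C8-N9 at the transition state. For comparison, the finished ring has a C3-C1 distance of 1.52 Å at the product end of the path and a C8-N9 distance of 1.50 Å. Distances alone leave open how far each bond has come. The calculation places C3-C1 with a bond order of 0.33 at the transition state, beside C8-N9 with a bond order of 0.08. The two forming bonds have made 20% of their change in bond order on average, and the saddle point is early. Which bond moves ahead? Along the path C8-N9 lags behind C3-C1. How many stages does the path pass through? Along the path the bonds change in one stage. Of the bonds already in place, the optimised saddle point has C1-N9 with a bond order of 1.50 at the transition state and N2-C8 with a bond order of 1.57.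

Which way has charge gone? Partner A has given up 0.29 e of charge at the transition state, and partner B has taken up 0.29 e of charge at the transition state. One atom to check is N9, which goes from N9 with a charge of -0.36 e at the reactant end of the path to N9 with a charge of -0.45 e at the transition state. The orbitals offer a second view: the gap from the HOMO of partner B to the LUMO of partner A at B3LYP-D3(BJ)/def2-SVP, 7.6 eV, is larger than the gap from the HOMO of partner A to the LUMO of partner B at B3LYP-D3(BJ)/def2-SVP, 4.0 eV.

Energies come next. What follows is electronic energy at M06-2X/def2-TZVP on geometries from B3LYP-D3(BJ)/def2-SVP in the gas phase, with each barrier counted from the complex of the two partners, wherever nothing else is named. Bending each partner into shape has a price: the electronic distortion energy of partner B at B3LYP-D3(BJ)/def2-SVP in the gas phase, 9.3 kcal/mol, is larger than that of partner A, 4.0 kcal/mol. Set against those costs stands an electronic interaction energy of -21.2 kcal/mol between the two distorted partners at the transition state at B3LYP-D3(BJ)/def2-SVP in the gas phase. How high is the barrier, and how far does it move with the method? With the saddle point and the minima on both sides kept as optimised at B3LYP-D3(BJ)/def2-SVP, the barrier in electronic energy above the complex of the two partners in the gas phase comes to 3.1 kcal/mol at B3LYP-D3(BJ)/def2-SVP, 4.1 kcal/mol at B3LYP-D3(BJ)/def2-TZVP, 3.6 kcal/mol at M06-2X/6-311+G(d,p), 4.6 kcal/mol at ωB97X-D/def2-SVP and 4.7 kcal/mol at M06-2X/def2-TZVP. Where does the step end? The path closes with a -56.1 kcal/mol reaction energy at M06-2X/def2-TZVP//B3LYP-D3(BJ)/def2-SVP in the gas phase, in electronic energy, between the minima at the two ends of the path.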